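`C[Si](C)(C)/[CH:8]=[CH:7]/[O:3][CH2:4][CH:9]=[CH2:6]>>C[Si](C)(C)[C@H:8]([CH2:6][CH:9]=[CH2:4])[CH:7]=[O:3]`

`CS/[CH:8]=[CH:7]/[O:3][CH2:4][CH:9]=[CH2:6]>>CS[C@@H:8]([CH2:6][CH:9]=[CH2:4])[CH:7]=[O:3]`

The pair shown is made of two reactions of a single class: from left to right as drawn, a Claisen-type [3,3]-sigmatropic rearrangement of an allyl vinyl or allyl aryl ether, sulfide or amine each time.

One group is exchanged between the two drawings: the trimethylsilyl member has a trimethylsilyl group on C8, and the methylthio member has a methylthio group on that carbon. The left-hand side of each reaction is an open-chain ether. Its oxygen, O3, is bonded to C7 on one side, and C7 is double-bonded to C8. On the other side O3 is bonded to C4, and C4 is bonded to C9, which is double-bonded to the terminal carbon C6. The right-hand side of each reaction is an aldehyde with an alkene-bearing chain on C8.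

In both members, C8-C6 forms, and this is the new bond of the right-hand side. O3-C4 breaks, which leaves O3 bonded to C7 alone. C7-O3 rises to a double bond, the carbonyl of the aldehyde. C8-C7 drops to a single bond. C4-C9 rises to a double bond, and C9-C6 drops to a single bond, so the terminal alkene carbon is now C4. The exchanged group stands on C8, an atom whose bonds change, on the left-hand side and on the right-hand side of each reaction.

A reaction energy is, for both members, the difference between the reactant and the product, each at its lowest located minimum, left-hand side subtracted from right-hand side; which member has the lower, that is the more negative, reaction energy is said only for differences above 1.0 kcal/mol; the structures of reactants and products were optimised once, in the gas phase, and both media use them; the level B3LYP-D3(BJ)/def2-SVP and electronic energy are common to the four reaction energies. The trimethylsilyl member has a reaction energy of -16.3 kcal/mol in the gas phase, the methylthio member one of -18.3 kcal/mol: a difference of 2.0 kcal/mol, and the methylthio member lies lower. In a conductor-like polarizable continuum model of toluene the trimethylsilyl member shows a reaction energy of -17.3 kcal/mol, the methylthio member one of -18.7 kcal/mol; the methylthio member's reaction energy is the lower of the two, by 1.4 kcal/mol. The difference, the methylthio member's reaction energy less the trimethylsilyl member's, is itself a reaction energy: that of a formal exchange, the methylthio member's reaction run forwards and the trimethylsilyl member's run backwards. Putting the conductor-like model of toluene in place of the gas phase shifts the trimethylsilyl member's reaction energy by -1.0 kcal/mol and the methylthio member's by -0.4 kcal/mol; the difference between the two changes by 0.6 kcal/mol, from -2.0 kcal/mol to -1.4 kcal/mol. From 1,515 reactions of this class 1,477 pairs were formed and counted: a pair's difference changes by a median of 0.3 kcal/mol, against 0.6 kcal/mol for a reaction energy alone, both as sizes; in eight pairs out of ten the change is 0.6 kcal/mol or less; for the 1,083 pairs that can be ranked in the gas phase, the ranking in the conductor-like model of toluene is the same in 1,015, reversed in none and too close to call in 68; this pair was itself counted. In the case of one more pair from this class, take the difference as it stands in the gas phase and use that value in the conductor-like model of toluene: eight pairs out of ten stay within 0.6 kcal/mol; the lower member stays the lower in 1,015 of 1,083 pairs that can be ranked; the 0.3 kcal/mol of a difference compares with 0.6 kcal/mol for a reaction energy on its own: at least double; the accuracy of the continuum model is not what these counts test. Held against that rule, this pair's difference changes by 0.6 kcal/mol, within the rule's 0.6 kcal/mol; the methylthio member stays the lower member, in the gas phase and in the conductor-like model of toluene.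

How often such an estimate holds was counted on some computed cases of the class; for further cases it may hold less often.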